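The bonds to make and break can be read from `C[B:5](C)[O:2][CH:4]=[CH2:9].C[C@H](F)[CH:1]=[O:3]>>C[C@H](F)[C@H:1]([CH2:9][CH:4]=[O:2])[O:3][B:5](C)C`: C9-C1 and B5-O3 form, and O2-B5 breaks. The step drawn here, read from left to right, is an aldol addition of a boron enolate to an aldehyde over a ring of six in which boron passes from the enolate's oxygen to the aldehyde's. The enolate partner is `[CH2:9]=[CH:4][O:2][B:5](C)C`. Its boron, B5, carries two methyl groups and is tied to O2, and O2 sits on C4, one end of a carbon-carbon double bond whose other end, C9, is a bare methylene. The aldehyde partner is `C[C@H](F)[CH:1]=[O:3]`. Its carbonyl carbon is C1 and its carbonyl oxygen is O3, and the group on C1 is a stereocentre carrying fluorine and a methyl group. The left side has two molecules; the right side has one, `C[B:5](C)[O:3][C@@H:1]([CH2:9][CH:4]=[O:2])[C@H](C)F`. In that product C4-O2 rises to a double bond, which gives an aldehyde group at C4, and C9-C4 drops to a single bond. O3-C1 drops to a single bond as well. C9 is now a methylene link between C1 and C4. C1 has four different groups on it, the hydrogen, O3, C9 and the fluorine-bearing carbon, and the drawing fixes its configuration as a new stereocentre next to the old one. The six ring atoms are C1, O3, B5, O2, C4 and C9, and the calculation has them in a chair at the transition state. The geometries, the harmonic frequencies and the energies all come from one level, B3LYP-D3(BJ)/def2-SVP in the gas phase; each reaction energy is the difference between the separate, relaxed molecules of the two sides: what the product side has, less what the reactant side has; throughout this class two molecules become one; ideal gases, 1 atm for each species, 298.15 K: so the free energies are defined; the entropy term is the step's change of entropy times minus the temperature, and entropy that is lost gives that term a plus sign. This step's reaction energy: -31.5 kcal/mol in electronic energy, -14.9 kcal/mol in free energy; the correction is +16.6 kcal/mol. +13.7 kcal/mol is the entropy term by itself: two freely moving molecules have become one, which trades translation and rotation for vibration; beside the entropy term stands +2.9 kcal/mol of zero-point energy and thermal enthalpy. Across all classes, over 30,148 computed steps in which two molecules become one (none larger than 28 non-hydrogen atoms), the corrections centre on a median of +18.1 kcal/mol, with four in five between +16.0 kcal/mol and +19.8 kcal/mol; without a class to go by, the rule by the count of molecules gives the estimate: the electronic reaction energy plus 18.1 kcal/mol, with a margin of 2.1 kcal/mol. That margin comes from the classes counted, most of them cycloadditions, and does not hold for every class: many steps that join two molecules add only about 15 kcal/mol. Taken by itself, this class has 70 counted steps with a median correction of +16.3 kcal/mol, and +15.0 kcal/mol to +16.9 kcal/mol holds four in five; this step's own correction lies inside that range. The class's rule gives a further step's reaction energy in free energy as its electronic reaction energy plus 16.3 kcal/mol, and its margin is 1.3 kcal/mol, the greatest distance from the median inside that range; at least four in five of the counted steps lie within it; a margin here is on the correction alone, not on the reaction energy's own accuracy. Worked on this step, the rule by the count of molecules gives -13.4 kcal/mol; the calculation has -14.9 kcal/mol; the two lie 1.5 kcal/mol apart, inside the count's margin of 2.1 kcal/mol. The class's rule, worked likewise: -31.5 kcal/mol plus 16.3 kcal/mol gives -15.2 kcal/mol, and that lies 0.3 kcal/mol from the computed -14.9 kcal/mol, inside the class's margin of 1.3 kcal/mol; here the class's rule comes nearer.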